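The structures of this case, `N#CC/[CH:4]=[S+:5]/[O-:8].C[C:1]#[C:3]c1ccoc1>>C[C:1]1=[C:3](c2ccoc2)[O:8][S:5][C@H:4]1CC#N`, already say which groups sit on or next to the reacting atoms. In the sulfur reactant, C4 carries a hydrogen and a cyanomethyl group and is doubly bonded to S5; S5 bears a positive formal charge and a single bond to O8, which bears a negative one. One methylene carbon separates the cyano group from C4, and the cyano group itself stays unchanged as drawn. In the alkyne, C1 and C3 are joined by a triple bond; C1 carries a methyl group, and C3 carries a furan ring, attached through a ring carbon that is not next to the ring oxygen.

The chain C4, S5, O8 has two ends, C4 and O8, and the alkyne offers two carbons, so a ring can close across it. The product shows how the ends are paired: C4 is bonded to C1, the carbon with the methyl group, and O8 is bonded to C3, the carbon with the furan ring. The new ring has five members, running C1, C3, O8, S5, C4. Both formal charges are gone in the product, where S5 is a neutral sulfur bonded to O8 and to C4. O8 is now a ring atom between S5 and C3. C1 and C3 remain joined by a double bond inside the ring, each with its original substituent. C4 has become a stereocentre, holding its hydrogen, its cyanomethyl group, S5 and C1. The furan ring is drawn unchanged on both sides.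

Two bonds form in the same step, C4-C1 and O8-C3, and at the saddle point the reacting atoms form a ring of five atoms. How high is the barrier to this closure?

Each number in a solvent rests on single points at the gas-phase geometries, in electronic energy at B3LYP-D3(BJ)/def2-SVP, and is set against the gas phase; the barrier is counted from the complex of the two partners; up to 0.5 kcal/mol counts as about the same. For this ring closure the calculation gives a barrier of 20.2 kcal/mol in the gas phase. Acetonitrile raises the barrier by 1.3 kcal/mol in the conductor-like model and raises it by 1.1 kcal/mol in SMD. Toluene raises the barrier by 0.7 kcal/mol in the conductor-like model and raises it by 0.6 kcal/mol in SMD. Acetonitrile leaves the barrier 0.6 kcal/mol above where toluene leaves it, both in the conductor-like model. By charge is meant the IAO charge. The labelled atoms are C1 and C3 of the alkyne and C4, S5 and O8 of the sulfur reactant; C4-C1 and O8-C3 form, C4-S5 drops to a single bond, and C1-C3 drops from a triple to a double bond. At the transition state the labelled atoms bear 0.40 e less charge, signs aside, than at the reactant end of the path. Take 100 steps computed alike whose labelled atoms bear over 0.10 e less charge, signs aside, at the transition state: acetonitrile in the conductor-like model lowers the barrier in 31 of them, leaves it about the same in 35 and raises it in 34; this step is among the 34 with the higher barrier; in SMD acetonitrile raises this step's barrier.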